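The forecaster judged the carbon-sulfur bond to the allyl chain to be weak.

What is drawn? The step is `N#Cc1c([S@:3]([CH2:2][CH:9]=[CH2:1])=[O:7])nn(-c2ccc3ccccc3n2)c1N>>c1ccc2c(c1)nc(-n1nc(c(C#N)c1N)[S:3][O:7][CH2:1][CH:9]=[CH2:2])cc2`. In the reactant S3 carries O7, the allyl chain through C2, and a five-membered ring with two adjacent nitrogen atoms. That ring also bears a cyano group and an amino group, and one of its nitrogen atoms carries a quinoline ring.

What changes between the two drawings? The reaction is a [2,3]-sigmatropic shift of an allyl sulfoxide. The bond C1-O7 forms and C2-S3 breaks. S3-O7 becomes single, C1-C9 turns into a single bond, and C9-C2 turns into a double bond. In the product O7 stands between S3 and C1, and S3 and C2 are no longer bonded.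

How high should the barrier be? The forecaster reasoned that the weak bond and a nucleophilic sulfinyl oxygen should keep it from being tall. It argued that the cyano-bearing pyrazole and its quinoline ring should draw electron density from sulfur. That pull was thought to make sulfur a better acceptor of the electron pair from the breaking bond. The forecaster judged that the amino group should partly counter this. It concluded that the net effect should be a mild lowering of the barrier.

How long should the two changing bonds be at the saddle point? The forecaster reasoned that a large sulfur atom should let C2-S3 stretch far. It expected that bond to be substantially broken. The forecaster expected C1-O7 to stay short of complete, with both partial bonds long.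

What does the calculation say on the height? Behind coordinates and energies stands OrbMol v2 (a neural network potential). The measure is gas-phase electronic energy, from the minimum at the start of the path. The calculation gives the step a 22.8 kcal/mol barrier. The blind forecast of 19.0 kcal/mol for the barrier ended up 3.8 kcal/mol too low. One starting conformer lies behind the barrier.

What reaction energy goes with the step? The same calculation assigns it a reaction energy of -2.1 kcal/mol, from one end of the path to the other.

What do the bonds look like at the saddle point? GFN2-xTB yielded the Wiberg bond orders. The bond that forms and the bond that breaks show a bond order of 0.35 for C1-O7 in the transition state and a bond order of 0.37 for C2-S3. Beside them stand a bond order of 1.62 for S3-O7, a bond order of 1.49 for C9-C2 and a bond order of 1.45 for C1-C9.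

How long is the bond that breaks? The reactant shows a C2-S3 length of 1.84 Å at the reactant end of the path, and the saddle point shows C2-S3 of length 2.38 Å in the transition structure. The guess of 2.40 Å for C2-S3 was 0.02 Å too long.

And the bond that forms? The product shows C1-O7 measuring 1.45 Å at the product end, and the saddle point shows C1-O7 at 2.00 Å at the saddle point. The forecast of 2.12 Å for C1-O7 proved 0.12 Å too long. The potential mimics ωB97M-V/def2-TZVPD. To agree with DFT on like steps, the energy of the saddle point was lowered by three tenths of a kcal/mol. The gas-phase reaction energy does not settle the direction: in solution an allylic sulfoxide is usually more stable than its sulfenate, though less so with an electron-poor ring on sulfur.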